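I start with the drawing. I take the fluoro member: `F[C:2]([CH:7]=[CH2:5])=[CH2:3].c1cc(C[CH:1]=[O:8])ccn1>>F[C:2]1=[CH:7][CH2:5][O:8][C@@H:1](Cc2ccncc2)[CH2:3]1`. I read the chain of four carbons as C3, C2, C7, C5. C3 and C5 are the two methylene ends. The fluorine sits on C2, an inner carbon of that chain. The partner is `[O:8]=[CH:1]Cc1ccncc1`. C1 is its carbonyl carbon, O8 is its carbonyl oxygen, and a methylene links C1 to a pyridine ring.

Now the bonds. Two bonds form: C3-C1 and C5-O8. C1-O8 drops to a single bond. C3-C2 drops to a single bond, C7-C5 drops to a single bond, and C2-C7 rises to a double bond. The reacting atoms form a ring of six atoms at the transition state in all four members. I commit to one picture of the change for the whole series: the same atoms react each time.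

What differs? Only the group on C2. The other three dienes are `[CH2:5]=[CH:7][C:2](=[CH2:3])C(F)(F)F`, `[CH2:5]=[CH:7][C:2](=[CH2:3])Cl` and `[CH2:5]=[CH:7][C:2](=[CH2:3])C=O`. That gives the trifluoromethyl, chloro and formyl members. In every member the group stands on C2, and C2 is bonded to both C3 and C7. C3 takes a new bond and C2 takes none. I sort the groups by the atom on C2. The fluoro and chloro groups join through a halogen atom. The trifluoromethyl and formyl groups join through carbon. The formyl group alone brings a double bond of its own.

Before any number, I go through the forecaster's line. The forecaster reasoned that the aldehyde would be a modest electrophile and that the diene would have to supply the electrons. It reasoned that a lone-pair donor on C2 would lower the barrier and that a group pulling density from the diene would raise it. The forecaster expected that the chloro member would have the lowest barrier because chlorine would donate with only modest inductive pull. The forecaster expected that the fluoro member would sit slightly higher because its strong inductive pull would lower the frontier orbital of the diene. The forecaster judged that the trifluoromethyl member would stand clearly above both because that group would offer no conjugative help. The forecaster expected that the formyl member would have the highest barrier because that group would draw density across all four carbons.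

Now I need numbers. Unless the sentence names something else, read every energy as electronic energy at ωB97M-V/def2-TZVP on geometries from B3LYP-D3(BJ)/def2-SVP in the gas phase and every barrier as measured from the separated molecules. The members are compared by their exo transition states, and the endo ones are left out. The blind forecast that the barriers would rise in the order the chloro member, the fluoro member, the trifluoromethyl member and the formyl member stays open: the calculation does not settle it: in rising order of the barrier in electronic energy above the separated molecules at ωB97M-V/def2-TZVP//B3LYP-D3(BJ)/def2-SVP in the gas phase: the fluoro member, 22.8 kcal/mol, and the chloro member, 22.9 kcal/mol, and the formyl member, 23.1 kcal/mol, and the trifluoromethyl member, 23.6 kcal/mol, about the same. The series spans a range of 0.8 kcal/mol between the lowest and the highest value of the barrier in electronic energy above the separated molecules at ωB97M-V/def2-TZVP//B3LYP-D3(BJ)/def2-SVP in the gas phase in the series.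

I move to the energy of the whole step. In rising order of the reaction energy in electronic energy between the separate, relaxed molecules of the two sides at ωB97M-V/def2-TZVP//B3LYP-D3(BJ)/def2-SVP in the gas phase: the formyl member, -33.3 kcal/mol, and the trifluoromethyl member, -32.3 kcal/mol, about the same; the chloro member, -30.2 kcal/mol; the fluoro member, -29.0 kcal/mol.

Next I want the transition states themselves. The charges are IAO charges and the bond orders are of Wiberg's kind, in the IAO basis, at B3LYP-D3(BJ)/def2-SVP. The transition state is central in all four members. On average the two forming bonds stand at 42% of their change in bond order at the transition state of the fluoro member, and on average the two forming bonds stand at 41% of their change in bond order at the transition state of the chloro member. On average the two forming bonds stand at 41% of their change in bond order at the transition state of the trifluoromethyl member, and on average the two forming bonds stand at 40% of their change in bond order at the transition state of the formyl member. I can name the bonds for two members. At the transition state of the fluoro member, C3-C1 is further along than C5-O8, and at the transition state of the chloro member, C3-C1 is further along than C5-O8.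

Now the length of C5-O8. I read C5-O8 measuring 2.07 Å at the transition state of the fluoro member beside C5-O8 measuring 2.08 Å at the transition state of the chloro member. I set C5-O8 measuring 2.04 Å at the transition state of the trifluoromethyl member beside C5-O8 measuring 2.07 Å at the transition state of the formyl member.

Charges come one atom at a time. I begin at the end carbon nearer to the group. The calculation has C3 with a charge of -0.34 e at the transition state of the fluoro member and C3 with a charge of -0.31 e at the transition state of the chloro member. The two groups joined through carbon give C3 with a charge of -0.29 e at the transition state of the trifluoromethyl member and C3 with a charge of -0.27 e at the transition state of the formyl member. I look at the carbonyl oxygen now. In rising order of the charge on O8 at the transition state: the fluoro member, -0.47 e, and the chloro member, -0.46 e, about the same; the formyl member, -0.43 e, and the trifluoromethyl member, -0.43 e, about the same.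

One question remains: how evenly do the two new bonds change? The optimised structures give a synchronicity of 0.81 at the transition state of the fluoro member and a synchronicity of 0.81 at the transition state of the chloro member. For the remaining pair I find a synchronicity of 0.89 at the transition state of the trifluoromethyl member and a synchronicity of 0.86 at the transition state of the formyl member.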